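`COB(OC)[C@H]1[C@H](C)[C@@:4]2(C)[N:1]=[N:5][C@@H:7]1[N:9]=[N:8]2`

C4-N8 and N9-C7 are the two bonds that have to break, and no pair of separate atoms has to be joined, in the reaction as drawn: `COB(OC)[C@H]1[C@H](C)[C@@:4]2(C)[N:1]=[N:5][C@@H:7]1[N:9]=[N:8]2>>COB(OC)[C@H]1[C@H](C)[C:4](C)=[N:1][N:5]=[CH:7]1.[N:9]#[N:8]`.

The step drawn here, read from left to right, is a retro-Diels-Alder loss of dinitrogen from the bicyclic adduct of an azine and an alkene.

What is the molecule on the left? It is a bicycle with C4 and C7 as its two bridgehead carbons, and three bridges of two atoms each run between them. In one bridge, N1 stands on C4 and N5 on C7, with a double bond between the two nitrogens. In the second bridge, N8 stands on C4 and N9 on C7, again with a double bond between the nitrogens. The third bridge is made of two carbons.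

What sits at the bridgeheads and beside them? C4 carries a methyl group and C7 a hydrogen. The bridge carbon joined to C4 bears a methyl group and a hydrogen. The bridge carbon joined to C7 bears a hydrogen and a boron atom with two methoxy groups.

What comes away from the bicycle? With C4-N8 and N9-C7 broken, the atoms N8 and N9 stand free as a molecule of dinitrogen, and N8-N9 rises to a triple bond.

What is the other product? It is a six-membered ring of four carbons and two adjacent nitrogens. In this ring, C4-N1 rises to a double bond, C7-N5 rises to a double bond, and N5-N1 drops to a single bond.

Each reaction energy is taken between the separate, relaxed molecules of the two sides; electronic energies in the gas phase are used throughout; only the level of the energy changes: the geometries are those of B3LYP-D3(BJ)/def2-SVP.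

The reaction energy of this step is -33.6 kcal/mol at B3LYP-D3(BJ)/def2-SVP, -37.0 kcal/mol at ωB97M-V/def2-TZVP, a shift of -3.4 kcal/mol.

For this class (538 counted steps), the shift has its median at -3.1 kcal/mol; -3.6 kcal/mol to -2.4 kcal/mol holds eight of ten; this step, one of those counted, lies inside that span.

With a further step of this class in hand, take 3.1 kcal/mol off its reaction energy at B3LYP-D3(BJ)/def2-SVP to estimate the one at ωB97M-V/def2-TZVP, with a margin of 0.7 kcal/mol, as far as that span reaches from the median; the margin tells how well the one level can stand in for the other in this class, not how accurate either is.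

This step by the rule: -33.6 kcal/mol less 3.1 kcal/mol comes to -36.7 kcal/mol; the calculation at ωB97M-V/def2-TZVP has -37.0 kcal/mol; 0.3 kcal/mol apart, inside the margin.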